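Which groups sit on or next to the reacting atoms? In `C1COC([CH2:2]/[CH:5]=[CH:7]\[CH:9]=[CH2:4])O1>>C1COC(/[CH:2]=[CH:5]\[CH:7]=[CH:9]/[CH3:4])O1`, C2 is a methylene carbon that carries H2 and one further hydrogen. It is joined on one side to C5 and on the other to the acetal carbon of a five-membered ring. That ring holds two oxygen atoms, both bound to the acetal carbon, and two methylene carbons; the acetal carbon also bears one hydrogen. At the other end of the chain stands C4, a terminal methylene group bearing two hydrogens.

As drawn, from left to right, this step is a [1,5]-sigmatropic hydrogen shift.

What lies between C2 and C4? The reactant `[CH2:4]=[CH:9]/[CH:7]=[CH:5]\[CH2:2]C1OCCO1` has a chain of five carbons, in the sequence C2, C5, C7, C9, C4. C5 and C7 share a double bond, drawn cis, and C9 and C4 share the second double bond. A single bond, C7-C9, links the two, so the chain holds a diene with C2 attached at one end. C5, C7 and C9 each bear one hydrogen, and the chain carries no heteroatom.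

Which bonds change? One bond forms and one breaks: H2-C4 forms and H2-C2 breaks. The four carbon-carbon bonds of the chain all change their order. C2-C5 rises to a double bond, and so does C7-C9. C5-C7 drops to a single bond, and so does C9-C4. The bonds of the five-membered ring stand outside this list, and so does the bond from C2 to the acetal carbon.

What is new in the product? In `[CH3:4]/[CH:9]=[CH:7]\[CH:5]=[CH:2]/C1OCCO1`, C4 is a methyl group that holds the former H2. The new double bonds are C2-C5 and C7-C9, both drawn cis, and C2 now bears a single hydrogen beside the acetal carbon.

Both barriers count from the reactant at its lowest located minimum, at B3LYP-D3(BJ)/def2-SVP, with geometries and harmonic frequencies of that level, as an ideal gas at 298.15 K and 1 atm; in this class one molecule passes through the saddle point.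

Added here are the changes in zero-point energy and thermal enthalpy and the entropy term, which is minus the temperature times the change in entropy.

The barrier goes from 37.5 kcal/mol in electronic energy to 35.9 kcal/mol in free energy: by -1.6 kcal/mol.

610 reactions of the class are counted: their median correction is -1.9 kcal/mol, and four of five run from -2.9 kcal/mol to -1.1 kcal/mol; here it lies inside that range.

Taking 1.9 kcal/mol off the electronic barrier of each of these reactions gave the one in free energy to within 1.0 kcal/mol in at least four cases in five: the margin to keep.

Here: 35.6 kcal/mol with the median correction, 35.9 kcal/mol by the calculation: 0.3 kcal/mol apart, inside the margin.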